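How high is the barrier when an aryl bromide meets a copper complex that holds a bipyridine? The step joins a bromobenzoyl imidazole and a bipyridine copper lactam complex: `O=C(c1cccc[c:4]1[Br:2])n1ccnc1-c1ccccc1Cl.[Cu:1]<-1(<-[n]2c(cc(C(C)(C)C)cc2)-c2cc(C(C)(C)C)cc[n]12)[N:3]1C(CCC1)=O>>[Cu:1]<-1(<-[n]2ccc(cc2-c2cc(cc[n]12)C(C)(C)C)C(C)(C)C)([N:3]1C(CCC1)=O)([c:4]1c(C(n2ccnc2-c2ccccc2Cl)=O)cccc1)[Br:2]`. What happens here is an oxidative addition of an aryl halide to a neutral copper complex. By the drawing, Cu1-C4 and Cu1-Br2 form, and C4-Br2 breaks. Energies and structures are those of the neural network potential OrbMol v2. In the aryl halide, C4 belongs to a benzene ring and holds Br2, and the neighbouring ring carbon holds a carbonyl group. That carbonyl group is bonded to a ring nitrogen of an imidazole, and the imidazole carbon next to that nitrogen holds a phenyl ring with chlorine on the carbon next to the imidazole. These outer groups stay as drawn on both sides of the step. At the start Cu1 bears di-tert-butylbipyridine and a deprotonated pyrrolidinone. Each pyridine ring of the bipyridine holds a tert-butyl group, and the two rings are joined to each other by a single bond. An arrow in the drawing is a bond whose two electrons come from the ligand. Both pyridine nitrogens are attached to Cu1 in this way. N3 is the ring nitrogen of the five-membered lactam, bonded to its carbonyl carbon and to Cu1 by an ordinary bond. At the finish, Cu1 holds the lactam and the bipyridine along with the aryl ring and the bromine. Do the two drawn molecules stand apart or lie together at the outset? At the start the two molecules make up one complex, and the aryl halide is not yet bound to Cu1 at the start, and its approach is part of the climb. Which spin state do the electrons take along the path? All three points were calculated as singlets. How far does the old bond stretch, and what lengths do the new contacts take? C4-Br2 passes from 1.90 Å through 2.23 Å at the top to 2.93 Å. At the top Cu1-C4 is 2.05 Å, at the finish 1.90 Å, and Cu1-Br2 passes from 2.40 Å at the top to 2.32 Å at the finish. At the top Cu1-N3 is 1.95 Å, at the finish 1.89 Å. What angles does the metal hold around its new partners? At the top the angle C4-Cu1-Br2 is 59°, at the finish 87°, and the angle N3-Cu1-C4 is 89° at the top and 83° at the finish. OrbMol v2 aims to copy ωB97M-V/def2-TZVPD; a small network taught at this level on like steps corrected its electronic energies. Zero-point energy is left out of the electronic energies. The scale is gas-phase electronic energy, from the starting minimum. The climb to the top carries a barrier that comes to 28.1 kcal/mol. The start is one located arrangement of the partners, in one conformer, which need not be the lowest. The second minimum sits 19.9 kcal/mol above the first. The earlier and later steps of the cycle were not calculated. At the end of this step one nitrogen of the chelating ligand is held only loosely by copper.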